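What happens at the reacting atoms of this step, and what does its barrier tell me about a further step of the same class?

Start with the drawing: `C[C:9](=[O:8])[SiH2:5]C1CCCC1>>C[C:9][O:8][SiH2:5]C1CCCC1`. As drawn, from left to right, this step is a 1,2-shift of silicon from carbon to oxygen in an acylsilane.

In the reactant, C9 carries the methyl group, O8 through a double bond, and Si5. Si5 carries two hydrogens and a cyclopentyl group, bound through one ring carbon. O8 has C9 as its one partner. Between the two structures, Si5-O8 forms and Si5-C9 breaks in the same step, and Si5 passes from C9 to O8. C9-O8 drops to a single bond. As drawn, C9 in the product has two bonds, one to the methyl carbon and one to O8, and neither species bears a formal charge.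

All barriers rest on electronic energies from B3LYP-D3(BJ)/def2-SVP; the geometries are those optimised in the gas phase, and a solvent model enters by single-point energies on them; every barrier is taken from the reactant at its lowest located minimum. This step's barrier stands at 36.8 kcal/mol in the gas phase and at 37.1 kcal/mol in a conductor-like polarizable continuum model of acetonitrile, and the shift is +0.3 kcal/mol. Taking the 105 counted steps of the class together, the median shift of the barrier is +1.0 kcal/mol; eight of ten lie between +0.2 kcal/mol and +1.7 kcal/mol; this step is one of the counted; it lies within that span. Where a further step of this class comes in, its barrier in the gas phase plus 1.0 kcal/mol stands for the one in the conductor-like model of acetonitrile, in most cases within 0.8 kcal/mol, the span's greatest distance from the median; the margin is on the shift alone, not on how true the continuum model is; more than half of the median shift is margin here (0.8 kcal/mol of 1.0 kcal/mol): the direction carries to a further step, the size much less so. This step's barrier by the rule is 36.8 kcal/mol plus 1.0 kcal/mol, which is 37.8 kcal/mol, while the conductor-like model of acetonitrile gives 37.1 kcal/mol, so that 0.7 kcal/mol lies between the two, inside the margin; without the 1.0 kcal/mol of the rule the gap is 0.3 kcal/mol, the smaller of the two: here the 1.0 kcal/mol takes the estimate further off.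

How often such an estimate holds was counted on some computed cases of the class; for further cases it may hold less often.

This step's gas-phase barrier is better taken from ωB97M-V/def2-TZVP, which on the same geometries gives 29.6 kcal/mol.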